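How high is the barrier of this step, and what does its transition state look like?

Let us begin with what the forecaster could see, and what not: it could see the structures, the bonds that change, the level and the medium, and it could see no number of the calculation.

The step as drawn is `CC[n:3]1[n:6][n:7][c:4](C)[n:5]1>>CC[N-:3][N+:5]#[C:4]C.[N:6]#[N:7]`. As drawn, from left to right, this step is a loss of dinitrogen from a 2,5-disubstituted tetrazole to a nitrile imine. The ring of `CC[n:3]1[n:6][n:7][c:4](C)[n:5]1` has five atoms, N3, N6, N7, C4 and N5 in that order. The ethyl group stands on N3 and the methyl group on C4. C4-N7 and N3-N6 are the two bonds that break. N6 and N7 leave as `N#N`, while N3, N5 and C4 remain in `CC#[N+][N-]CC`, which keeps the ethyl and methyl groups.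

The forecaster reasoned that delocalisation over the whole ring would hold the reactant low in energy. It expected the dipole that forms to be a high-energy species. The forecaster thought that alkyl groups on N3 and C4 would give the forming dipole little stabilisation. It guessed a figure for the barrier from these points. Since the products should lie above the reactant, the transition state should resemble them. The forecaster expected both breaking bonds to be stretched beyond their ring values and yet not severed. It guessed a length for C4-N7 and a somewhat shorter one for N3-N6. The forecaster reasoned that N3-N6 would be the more reluctant to let go, and it argued that the alkyl group on N3 would stabilise the developing negative charge only late, a premise that is probably mistaken, since an alkyl group is a weak donor and unlikely to stabilise that charge at any stage. It concluded that with both bonds advanced the transition state would be late.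

Take the energies now. The level is ωB97M-V/def2-TZVP//B3LYP-D3(BJ)/def2-SVP in the gas phase and the energies are given in electronic energy, unless something else is named; a barrier is counted from the minimum at the reactant end of the path. For the whole step the calculation yields a reaction energy in electronic energy between the minima at the two ends of the path at ωB97M-V/def2-TZVP//B3LYP-D3(BJ)/def2-SVP in the gas phase that comes to 27.4 kcal/mol. The step has to pass a 51.7 kcal/mol barrier in electronic energy above the minimum at the reactant end of the path at ωB97M-V/def2-TZVP//B3LYP-D3(BJ)/def2-SVP in the gas phase. The blind forecast of 45.0 kcal/mol for the barrier in electronic energy above the minimum at the reactant end of the path at ωB97M-V/def2-TZVP//B3LYP-D3(BJ)/def2-SVP in the gas phase came out 6.7 kcal/mol too low.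

Turn next to the ring bonds. The optimised structures have a C4-N7 distance of 1.36 Å at the reactant end of the path and a C4-N7 distance of 1.83 Å at the transition state. The forecast of 2.10 Å for C4-N7 came out 0.27 Å too long. The other breaking bond shows an N3-N6 distance of 1.32 Å at the reactant end of the path and an N3-N6 distance of 2.13 Å at the transition state. The forecast of 2.00 Å for N3-N6 came out 0.13 Å too short, which counts as a hit.

A word on terms comes in here. By bond order is meant the Wiberg bond order in the IAO basis, by charge the IAO charge, at B3LYP-D3(BJ)/def2-SVP.

The motion across the barrier top has a single imaginary frequency of 437i cm-1. C4-N7 makes up 81% of the stretching of the two breaking bonds in the imaginary mode, and N3-N6 makes up 19% of the stretching of the two breaking bonds in the imaginary mode. Along the path the bonds change in one stage, and the calculation adds a synchronicity of 0.92 at the transition state.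

The two breaking bonds carry a C4-N7 bond order of 0.51 at the transition state and an N3-N6 bond order of 0.35. Beside them stand a C4-N5 bond order of 1.92 and an N6-N7 bond order of 2.50. C4-N7 stands at 63% of its change in bond order, and N3-N6 stands at 74% of its change in bond order. The guess that N3-N6 would be the shorter of the two and the more reluctant to let go does not hold. The two breaking bonds have made 68% of their change in bond order on average. The blind forecast that the transition state would be late holds: this is a late transition state.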